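Let us start with what sits on the reacting atoms in `Fc1ccccc1[C:4]#[CH:8].C[BH:1]C>>C[B:1](C)/[CH:8]=[CH:4]/c1ccccc1F`. C4 carries the benzene ring, and the fluorine stands on the ring carbon next to the one bonded to C4. C8 is the terminal carbon of the triple bond and still carries its own hydrogen. B1 carries two methyl groups and H1. Two bonds form, C8-B1 and C4-H1, and one breaks, B1-H1.

As drawn, from left to right, this step is a hydroboration of an alkyne by a free monomeric borane, boron and hydrogen adding to one side over four centres.

Let us hear what a forecaster would make of these structures. The empty orbital on B1 should take up density from the triple bond while H1 should shift toward C4. The forecaster reasoned that C8-B1 would be the leading event and that the shift of H1 would lag. The forecaster pictured one continuous motion from the complex with no intermediate on the way. The forecaster concluded that the transition state would be early because the shift of H1 would lag. The forecaster argued that the fluorine and the methyl groups should raise the barrier somewhat, but that it would stay low for an alkyne partner.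

Now we turn to the calculation and fix our terms. What follows is electronic energy at B3LYP-D3(BJ)/def2-SVP in the gas phase wherever nothing else is named, with each barrier counted from the complex of the two partners. By bond order is meant the Wiberg bond order in the IAO basis, by charge the IAO charge.

We put our chalk on C8 and B1, then on H1. At 3% of the stretch of the path in which the bonds change the electronic energy at B3LYP-D3(BJ)/def2-SVP in the gas phase is 3.8 kcal/mol above the complex of the two partners, with C8-B1 at 2.30 Å (bond order 0.18), C4-H1 at 2.49 Å (0.00), B1-H1 at 1.21 Å (0.94).

Where on this stretch does the transition state lie? The transition state comes at 28% of the stretch of the path in which the bonds change. Which of the bonds stands where at that saddle? C8-B1 is further along than B1-H1 at the transition state, and at the transition state, C4-H1 is less advanced than C8-B1. On position, the blind forecast that the transition state would be early holds: the three forming and breaking bonds have made 23% of their change in bond order at the transition state, on average: by that measure (under 40% early, over 60% late) it is early; where it lies on the way, in per cent of the stretch, is another measure.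

How high is this saddle? The calculation finds a barrier in electronic energy above the complex of the two partners at ωB97M-V/def2-TZVP//B3LYP-D3(BJ)/def2-SVP in the gas phase that comes to 6.8 kcal/mol. Right beside it stands a barrier in electronic energy above the complex of the two partners at B3LYP-D3(BJ)/def2-SVP in the gas phase that comes to 6.1 kcal/mol. The blind forecast of 8.0 kcal/mol for the barrier in electronic energy above the complex of the two partners at B3LYP-D3(BJ)/def2-SVP in the gas phase was 1.9 kcal/mol too high, which counts as a hit.

For the shape of the path, the blind forecast that the path would run in one stage holds: the path has a single stage. Do C8-B1 and B1-H1 change together or one after the other? The forecast that C8-B1 would change before B1-H1 along the path has the numbers leaning in its favour: they put C8-B1 ahead, though not by enough on every measure for a firm call. And where does each bond pass its own midpoint? C8-B1 reaches half of its change at 31% of the stretch of the path in which the bonds change; B1-H1 reaches half of its change at 41% of that stretch; C4-H1 reaches half of its change at 43% of that stretch.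

We turn to C4-H1 and B1-H1 once more, at the close of the stretch. At 99% of the stretch of the path in which the bonds change the electronic energy at B3LYP-D3(BJ)/def2-SVP in the gas phase is 33.7 kcal/mol below the complex of the two partners, with C8-B1 at 1.58 Å (bond order 0.97), C4-H1 at 1.11 Å (0.91), B1-H1 at 2.15 Å (0.03). The point at 99% of that stretch is not the path's end: its energy stands 17.3 kcal/mol above the minimum at the product end of the path. The step as a whole comes with a reaction energy of -51.0 kcal/mol in electronic energy between the minima at the two ends of the path at B3LYP-D3(BJ)/def2-SVP in the gas phase.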